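The forecaster thought of the short tether before anything else. The step as drawn is `COC/[CH:8]=[CH:2]/[CH:9]=[CH:4]/CCC[CH:7]=[CH2:1]>>COC[C@@H:8]1[CH2:1][C@H:7]2CCC[C@@H:4]2[CH:9]=[CH:2]1`. As drawn, from left to right, this step is an intramolecular Diels-Alder reaction.

The open chain carries a methoxymethyl group on C8, at one end of the conjugated unit C8, C2, C9, C4. Three methylene groups link C4 to C7, and C7 and C1 make up the terminal vinyl group. Two new bonds form, C4-C7 and C8-C1. Of the old bonds, C9-C2 rises to a double bond, while C4-C9, C2-C8 and C7-C1 each drop to a single bond. The product as drawn is a five-membered ring fused to a six-membered ring, and one double bond remains in the six-membered ring. The methoxymethyl group ends up on a ring carbon. The path in question has a trans ring fusion at its saddle point.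

The forecaster judged neither partner to be electronically activated. It judged the vinyl group to be a plain alkene. It thought the methoxymethyl group on C8 a weak donor. The forecaster reasoned that little polarization would be available to drive the step. It concluded that the barrier should be that of an essentially thermal cycloaddition, helped only by the tie between the two reacting parts. The forecaster argued that the short tether should force C4 and C7 close together. It expected C4-C7 to be the shorter of the two forming bonds, and it expected C8-C1 to be the longer. Both distances should lie in the ordinary range for a cycloaddition, so the forecaster concluded that the transition state would be central.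

Three questions now stand open: how long the two new contacts are, how far the bonds have come, and how high the climb is. The calculation locates a saddle point between the open chain and the bicyclic product, with a single imaginary frequency of 482i cm-1. Of the stretching of the two forming bonds in the imaginary mode, C4-C7 makes up 50%.

The optimised structure has C4-C7 measuring 2.20 Å at the transition state; the forecast of 2.15 Å for C4-C7 was 0.05 Å too short, which counts as a hit. The other new bond stands with C8-C1 measuring 2.25 Å. The forecast of 2.32 Å for C8-C1 was 0.07 Å too long, which counts as a hit. The finished bonds come to C4-C7 measuring 1.54 Å at the product end of the path and C8-C1 measuring 1.56 Å.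

How far have the bonds come at this point? Bond orders are Wiberg bond orders in the IAO basis and charges are IAO charges, at B3LYP-D3(BJ)/def2-SVP. The new contacts carry C4-C7 with a bond order of 0.36 at the transition state and C8-C1 with a bond order of 0.37. Within the old conjugated unit the calculation has C9-C2 with a bond order of 1.39, C4-C9 with a bond order of 1.47 and C2-C8 with a bond order of 1.47. The vinyl group has C7-C1 with a bond order of 1.51. Along the path C8-C1 and C4-C7 change together, and the path has a single stage. The two forming bonds have made 38% of their change in bond order on average at the transition state. The blind forecast that the transition state would be central does not hold: the transition state is early.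

Now the energies. The setting, unless another is named: free energy (low modes after Grimme, 1 M), ωB97M-V/def2-TZVP//B3LYP-D3(BJ)/def2-SVP, the gas phase, with a barrier measured from the minimum at the reactant end of the path. The step as a whole has a reaction energy that comes to -25.9 kcal/mol in free energy (low modes after Grimme, 1 M) between the minima at the two ends of the path at ωB97M-V/def2-TZVP//B3LYP-D3(BJ)/def2-SVP in the gas phase. The barrier, counted from the reactant at its lowest located minimum, moves by 0.6 kcal/mol on the way from the gas phase into the SMD (solvation model based on density) continuum model of acetonitrile, at B3LYP-D3(BJ)/def2-SVP, in electronic energy: the two values count as about the same. The barrier, counted from the reactant at its lowest located minimum, moves by 0.4 kcal/mol on the way from the gas phase into the SMD (solvation model based on density) continuum model of toluene, at B3LYP-D3(BJ)/def2-SVP, in electronic energy: the two values count as about the same. For the climb itself, the barrier in free energy (low modes after Grimme, 1 M) above the minimum at the reactant end of the path in the gas phase, always with the saddle point and the minima on both sides as optimised at B3LYP-D3(BJ)/def2-SVP, comes to 23.1 kcal/mol at B3LYP-D3(BJ)/def2-SVP, 28.4 kcal/mol at B3LYP/6-31G(d), 23.1 kcal/mol at B3LYP-D3(BJ)/6-31G(d), 25.4 kcal/mol at B3LYP-D3(BJ)/def2-TZVP and 27.4 kcal/mol at ωB97M-V/def2-TZVP. The blind forecast of 29.5 kcal/mol for the barrier in free energy (low modes after Grimme, 1 M) above the minimum at the reactant end of the path at ωB97M-V/def2-TZVP//B3LYP-D3(BJ)/def2-SVP in the gas phase was 2.1 kcal/mol too high.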